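Take nothing on trust; begin with the drawing. In the reactant `CC[C:5]1=[CH:1][CH2:8][N:3]=[N:6][C@H:4]1c1ccccc1`, C4 carries the phenyl group and a hydrogen, and it is bonded to N6 and to C5. C5 bears the ethyl group and a double bond to C1. C1 is joined to C8, a plain methylene bonded to N3. N3 and N6 share a double bond. As drawn, the step is `CC[C:5]1=[CH:1][CH2:8][N:3]=[N:6][C@H:4]1c1ccccc1>>CC/[C:5]([CH:1]=[CH2:8])=[CH:4]\c1ccccc1.[N:3]#[N:6]`. Two bonds break, C8-N3 and C4-N6. C1-C5 drops to a single bond, while C8-C1 and C5-C4 each rise to a double bond. N3 and N6 end up as `N#N`, and the four carbons C8, C1, C5 and C4 end up in the diene `C=C/C(=C/c1ccccc1)CC`.

The step drawn here, read from left to right, is a retro-Diels-Alder loss of dinitrogen from a 3,6-dihydropyridazine to a diene.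

What would these structures lead one to expect? The forecaster reasoned that both bonds to nitrogen would stretch in one concerted stage with no intermediate. It reasoned that C4-N6 would run ahead of C8-N3, since electron deficiency or radical character at C4 could spread into the phenyl ring and the emerging diene. To the forecaster the methylene at C8 would offer no such outlet, which is a mistake: C8 is allylic too, and lacks only the phenyl ring. The forecaster expected the strongly exothermic step to reach its transition state early, with both carbon-nitrogen bonds only moderately stretched. The forecaster reasoned that the nitrogen-nitrogen double bond in the ring and the phenyl group on C4 would both ease the climb.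

Only the calculation can test all this. In what follows, barriers are counted from the minimum at the reactant end of the path; unless something else is named they are given in electronic energy, in the gas phase, at B3LYP-D3(BJ)/def2-SVP. The charges are IAO charges and the bond orders are of Wiberg's kind, in the IAO basis.

What do C8-N3 and C4-N6 look like near the start of the stretch in which they change? At 3% of the stretch of the path in which the bonds change the electronic energy at B3LYP-D3(BJ)/def2-SVP in the gas phase is 2.7 kcal/mol above the minimum at the reactant end of the path, with C8-N3 at 1.54 Å (bond order 0.91), C4-N6 at 1.63 Å (0.84).

Where on that stretch does the saddle point lie? The transition state lies at 27% of the stretch of the path in which the bonds change. On the placing of the saddle point, the blind forecast that the transition state would be early holds: judged by how far the bond changes have come, the transition state is early.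

How high is it? The climb comes out as a barrier of 8.4 kcal/mol in electronic energy above the minimum at the reactant end of the path at B3LYP-D3(BJ)/def2-SVP in the gas phase. Beside it stands a barrier of 12.0 kcal/mol in electronic energy above the minimum at the reactant end of the path at ωB97M-V/def2-TZVP//B3LYP-D3(BJ)/def2-SVP in the gas phase. The blind forecast of 27.0 kcal/mol for the barrier in electronic energy above the minimum at the reactant end of the path at B3LYP-D3(BJ)/def2-SVP in the gas phase came out 18.6 kcal/mol too high.

The shape of the path comes next: the blind forecast that the path would run in one stage holds: along the path the bonds change in one stage.

Do C4-N6 and C8-N3 change together or one after the other? The forecast that C4-N6 would change before C8-N3 along the path has the numbers leaning its way near the start of the stretch: there they put C4-N6 ahead, though not by enough on every measure for a firm call.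

And at the far end of that stretch, what remains of C8-N3 and C4-N6? At 100% of the stretch of the path in which the bonds change the electronic energy at B3LYP-D3(BJ)/def2-SVP in the gas phase is 22.1 kcal/mol below the minimum at the reactant end of the path, with C8-N3 at 2.59 Å (bond order 0.05), C4-N6 at 2.51 Å (0.05). At 100% of that stretch the path is not yet at its end: the energy there lies 10.1 kcal/mol above the minimum at the product end of the path. The calculation gives a reaction energy in electronic energy between the minima at the two ends of the path at B3LYP-D3(BJ)/def2-SVP in the gas phase that comes to -32.2 kcal/mol.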